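`F[C:8](=[CH2:6])[CH:7]=[O:2].CCO[CH:5]=[CH2:4]>>CCO[C@@H:5]1[CH2:6][C:8](F)=[CH:7][O:2][CH2:4]1`

`Br[C:8](=[CH2:6])[CH:7]=[O:2].CCO[CH:5]=[CH2:4]>>CCO[C@@H:5]1[CH2:6][C:8](Br)=[CH:7][O:2][CH2:4]1`

Read from left to right, both reactions drawn here are of one class: each is a hetero-Diels-Alder reaction of a heterodiene with an alkene.

The single change between the two structures is the halogen on C8: fluorine in the fluoro member, bromine in the bromo member. In each member the halogen-bearing molecule is a small unsaturated aldehyde, and it serves as the heterodiene. Its four reacting atoms lie in a row: the aldehyde oxygen O2, double-bonded to C7; then C7, which carries one hydrogen; then C8; then the methylene end C6, double-bonded to C8. The alkene is ethyl vinyl ether, with the ethoxy group on C5 and a methylene end at C4. What happens is the same in both members. C6-C5 forms between the two carbon ends, and O2-C4 forms between the aldehyde oxygen and the methylene end of the ether. No bond breaks. C7-O2, C6-C8 and C5-C4 each drop to a single bond, and C8-C7 rises to a double bond. C8 takes part in neither new bond; it stands next to C6, an atom that gains one. Each product is a dihydropyran, a ring of six atoms: O2, C4, C5, C6, C8 and C7. It keeps the ethoxy group on C5 and the halogen on C8, at the ring's double bond to C7.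

For either member a barrier is the height above the separated molecules; both levels are asked on one set of geometries, optimised at B3LYP-D3(BJ)/def2-SVP; the kind of energy and the medium stay the same throughout: electronic energy, in the gas phase; no lower barrier is named where the two lie within 1.0 kcal/mol. At B3LYP-D3(BJ)/def2-SVP the calculation gives 24.8 kcal/mol for the fluoro member and 21.3 kcal/mol for the bromo member; between the two lies a gap of 3.5 kcal/mol, the bromo member being the lower. At B3LYP-D3(BJ)/def2-TZVP one finds a barrier of 28.9 kcal/mol for the fluoro member and of 25.2 kcal/mol for the bromo member; the gap is 3.7 kcal/mol, and the lower barrier is the bromo member's. With the change of level the fluoro member's barrier moves by +4.1 kcal/mol and the bromo member's by +3.9 kcal/mol: the gap (the bromo member's barrier less the fluoro member's) goes from -3.5 kcal/mol to -3.7 kcal/mol and so moves by 0.2 kcal/mol. Taking the counted pairs of the class together, 110 pairs of 138 reactions, by size, the median move is 3.7 kcal/mol for a barrier and 0.3 kcal/mol for a gap, and eight gaps of ten move by 0.6 kcal/mol or less; 65 of the pairs have a gap that is called at B3LYP-D3(BJ)/def2-SVP: at B3LYP-D3(BJ)/def2-TZVP the order is kept in 63 of these, turned round in none and too close to call in 2; the count holds this pair too. Turning to a further pair of the class, the estimate of the gap at B3LYP-D3(BJ)/def2-TZVP is the gap at B3LYP-D3(BJ)/def2-SVP, to within 0.6 kcal/mol in eight cases of ten; against a gap's 0.3 kcal/mol, a barrier's own median move is 3.7 kcal/mol: twice as much or more; how true either level is lies outside these numbers. Worked on this pair: a move of 0.2 kcal/mol, within the 0.6 kcal/mol that eight of ten keep; the order of the two holds, with the bromo member the lower at B3LYP-D3(BJ)/def2-SVP as at B3LYP-D3(BJ)/def2-TZVP.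

How often such an estimate holds was counted on some computed cases of the class; for further cases it may hold less often.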